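How close can someone get to this transition state with nothing but the drawn structures?

Let us begin with what the forecaster could see, and what not. It saw the reaction as drawn, `CC(C)[N-:5]/[N+:3](C)=[N:1]/C.C[CH:8]=[CH2:7]>>CC(C)[N:5]1[N:3](C)[N:1](C)[C@H:8](C)[CH2:7]1`, and the bonds that change, and it saw no number from the calculation. As drawn, from left to right, this step is a 1,3-dipolar cycloaddition of an azimine to an alkene. Partner A is `C/[N:1]=[N+:3](\C)[N-:5]C(C)C`, which bears N1, N3 and N5, and partner B is `[CH2:7]=[CH:8]C`, which bears C7 and C8.

Read the drawing slowly with me. The chain of partner A runs N1, N3, N5. N1 bears a methyl group and is joined to N3 by a double bond. N3 bears a methyl group and the formal positive charge. N5 bears the isopropyl group and the formal negative charge. In partner B, C8 bears the methyl group and C7 is the methylene end of the double bond. Two bonds form, N1-C8 and N5-C7, and these close a ring of five atoms: N1, N3, N5, C7 and C8. N1-N3 drops to a single bond, and so does C8-C7.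

Now follow the forecaster's reasoning. The forecaster reasoned that the alkene of partner B would bring no activation of its own, and it thought the alkyl groups on the dipole would add cost. Both points should weigh on the barrier. The forecaster expected an uneven pair of forming bonds. It reasoned that N5 should attack C7 because N5 carried the formal negative charge and C7 was the unsubstituted end. N5-C7 should therefore be the shorter of the two at the transition state. The forecaster argued that forming a ring from a charge-separated dipole should be quite exothermic. The forecaster concluded that the transition state should come early.

Let us turn to the calculation, one item at a time. First come the frontier orbitals of the two partners. The gap from the HOMO of partner B to the LUMO of partner A at B3LYP-D3(BJ)/def2-SVP, 6.4 eV, is larger than the gap from the HOMO of partner A to the LUMO of partner B at B3LYP-D3(BJ)/def2-SVP, 6.0 eV. As for the path itself, the path runs in one stage, and the saddle point on it has a single imaginary frequency of 414i cm-1.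

Energy comes next. Unless something else is named, barriers are counted from the complex of the two partners and given in enthalpy, in the gas phase, at ωB97M-V/def2-TZVP//B3LYP-D3(BJ)/def2-SVP. For the climb to that saddle point, the calculation gives a barrier of 21.6 kcal/mol at ωB97M-V/def2-TZVP//B3LYP-D3(BJ)/def2-SVP in the gas phase, in enthalpy, above the complex of the two partners. The blind forecast of 17.5 kcal/mol for the barrier in enthalpy above the complex of the two partners at ωB97M-V/def2-TZVP//B3LYP-D3(BJ)/def2-SVP in the gas phase came out 4.1 kcal/mol too low.

Let us measure the forming bonds at the same point. The optimised structure has N1-C8 at 2.09 Å at the transition state. The forecast of 2.35 Å for N1-C8 came out 0.26 Å too long. At the other terminus of the dipole, the saddle point holds N5-C7 at 2.16 Å. The forecast of 2.15 Å for N5-C7 came out 0.01 Å too short, which counts as a hit. But the guess that N5-C7 would be the shorter of the two forming bonds does not hold: N1-C8 is slightly shorter. For scale, the two new bonds finish with N1-C8 at 1.46 Å at the product end of the path and N5-C7 at 1.48 Å.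

One last question needs a definition. Charges are IAO charges and bond orders are Wiberg bond orders in the IAO basis, at B3LYP-D3(BJ)/def2-SVP. With that settled, how far have the bonds come? The saddle point carries N1-C8 with a bond order of 0.40 at the transition state and N5-C7 with a bond order of 0.40. Beside them stand N1-N3 with a bond order of 1.25, N3-N5 with a bond order of 1.28 and C8-C7 with a bond order of 1.49. On average the two forming bonds stand at 41% of their change in bond order, and the calculation gives a synchronicity of 1.00 at the transition state. The blind forecast that the transition state would be early does not hold: the saddle point is central.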